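`FC(F)(F)c1cccc(-c2ccc[c:6]([N:1]=[N+:5]=[N-:7])[n:4]2)c1`

An azide group sits on C6, a carbon of a pyridine ring, and the ring nitrogen N4 stands right next to C6: `FC(F)(F)c1cccc(-c2ccc[c:6]([N:1]=[N+:5]=[N-:7])[n:4]2)c1>>FC(F)(F)c1cccc(-c2ccc[c:6]3[n:1][n:5][n:7][n:4]23)c1`. As drawn, from left to right, this step is an azide-tetrazole ring closure.

What is the molecule on the left? It is a pyridine with two substituents, one on each carbon flanking N4. On C6 stands the azide chain, which runs from N1 through N5 to N7, with N1 bonded to C6 and N7 as its free end. N5 carries a formal positive charge and N7 a formal negative charge. On the other carbon flanking N4 stands a phenyl ring, and that phenyl ring bears a trifluoromethyl group meta to the bond between the two rings.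

What is the molecule on the right? It is a fused bicycle, drawn with no formal charges. A six-membered ring and a five-membered ring share an edge. The five-membered ring holds one carbon and four nitrogens. Its atoms are C6, N1, N5, N7 and N4, and C6 and N4 belong to both rings.

Which bonds are new, and which are gone? N4-N7 forms: the free end of the azide chain binds the ring nitrogen, and this new bond closes the five-membered ring. No bond breaks as drawn. C6-N1, a single bond on the left, gains double-bond character on the right.

What stands at the two atoms of the new bond? On the left, N4 has two neighbours, C6 and the carbon that bears the phenyl ring; on the right, N7 is its third neighbour. N7 has N5 as its one neighbour on the left, and N5 and N4 as its two on the right.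

The comparison is of electronic energies in the gas phase; one set of geometries, optimised at B3LYP-D3(BJ)/def2-SVP, serves both levels; by reaction energy is meant the difference between the reactant and the product, each at its lowest located minimum. From B3LYP-D3(BJ)/def2-SVP to ωB97M-V/def2-TZVP this step's reaction energy goes from 3.7 kcal/mol to -2.2 kcal/mol: a shift of -5.9 kcal/mol; so the reaction energy changes sign with the level. In this class, with 401 steps counted, the same change of level shifts the reaction energy by -5.7 kcal/mol in the median, by -6.2 kcal/mol to -5.1 kcal/mol in eight of ten; this step is among those counted and lies inside that span. On a further step of the class, the estimate of the reaction energy at ωB97M-V/def2-TZVP is the value at B3LYP-D3(BJ)/def2-SVP less 5.7 kcal/mol, allowing 0.6 kcal/mol, as far as that span reaches from the median; it is the shift's spread that the margin measures: how near either level comes to the true value is another matter. Worked on this step, 3.7 kcal/mol less 5.7 kcal/mol makes -2.0 kcal/mol, against -2.2 kcal/mol at ωB97M-V/def2-TZVP, 0.2 kcal/mol away, inside the margin.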